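One bond has to be made in `c1cc([C+]([CH:6]=[CH2:9])[CH:7]=[CH2:5])co1>>c1cc(C2=[CH:7][CH2:5][CH2:9][CH+:6]2)co1`: C9-C5, which joins the two terminal methylene carbons. C9-C6 and C7-C5 each drop to a single bond, and the bond between C7 and the carbon that bears the furyl group rises to a double bond. The drawing shows no bond that breaks outright. The drawn product holds a new carbon ring of five atoms. Its formal positive charge stands on C6, having left the carbon that bears the group.

What is changed between the two reactions? The partner reaction is `Fc1ccc([C+]([CH:6]=[CH2:9])[CH:7]=[CH2:5])cc1>>Fc1ccc(C2=[CH:7][CH2:5][CH2:9][CH+:6]2)cc1`, with the same labels on the same atoms. Only the group differs: 3-furyl in the reaction above, 4-fluorophenyl in this one. Where does that group sit? It stands on the carbon with the formal positive charge in the reactant. This carbon is joined to C6 and C7, while C9 is bonded to C6 and C5 to C7. The group thus stands on neither atom of the new bond and on no neighbour of either; it is further off.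

Three questions are open. What does this one swap do to the barrier? What charges do C9 and C5 carry at the transition state of each member? And where does each member's step end?

The barrier comes first. Here the level is ωB97M-V/def2-TZVP//B3LYP-D3(BJ)/def2-SVP in the gas phase, energies are told in electronic energy and a barrier is measured from the reactant at its lowest located minimum, save where something else is named. Setting the two members side by side, from the 4-fluorophenyl member to the 3-furyl member the barrier in electronic energy above the reactant at its lowest located minimum at ωB97M-V/def2-TZVP//B3LYP-D3(BJ)/def2-SVP in the gas phase goes up by 1.9 kcal/mol, from 12.4 kcal/mol to 14.3 kcal/mol.

Now to the transition state of each member, beginning with the two atoms that are joining. The charges are IAO charges and the bond orders are of Wiberg's kind, in the IAO basis, at B3LYP-D3(BJ)/def2-SVP. What charge do C9 and C5 carry at that point in the 3-furyl member, and what in the 4-fluorophenyl member? The two members are about the same in the charge on C9 and the charge on C5, all at the transition state.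

How far along the path does each saddle point stand, between the open reactant and the closed ring? The transition state is central in both members.

That leaves the end of the step. Each member arrives at its ring cation, with C9-C5 in place and the group still on its original carbon. At this end of the path, the reaction energy in electronic energy between the reactant and the product, each at its lowest located minimum at ωB97M-V/def2-TZVP//B3LYP-D3(BJ)/def2-SVP in the gas phase for the 3-furyl member, -10.6 kcal/mol, is higher than that for the 4-fluorophenyl member, -12.3 kcal/mol.

How do the two barriers stand at the level used for the geometries? The barrier in electronic energy above the reactant at its lowest located minimum at B3LYP-D3(BJ)/def2-SVP in the gas phase for the 3-furyl member, 16.1 kcal/mol, is higher than that for the 4-fluorophenyl member, 14.9 kcal/mol.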